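`CO[C:6]1=[CH:8][CH:5]=[CH:7][C@@H:2]1[SiH3:1]>>CO[C@@:6]1([SiH3:1])[CH:8]=[CH:5][CH:7]=[CH:2]1`

`Fc1c(F)c(F)c([C:6]2=[CH:8][CH:5]=[CH:7][C@@H:2]2[SiH3:1])c(F)c1F>>Fc1c(F)c(F)c([C@@:6]2([SiH3:1])[CH:8]=[CH:5][CH:7]=[CH:2]2)c(F)c1F`

Read from left to right, both reactions drawn here are of one class: each is a [1,5]-sigmatropic shift of a silyl group around a cyclopentadiene ring.

One thing differs between the two starting materials: the group on C6, a methoxy group in the methoxy member and a pentafluorophenyl group in the pentafluorophenyl member. The rest of the two drawings is common to both. Each starting material is a five-membered carbon ring, running C2, C7, C5, C8, C6 and back to C2. C2 is the one saturated ring carbon, and it carries a hydrogen and the silyl group, whose silicon is Si1. The two ring double bonds are C6-C8 and C5-C7. In the methoxy member an oxygen joins the group to C6. In the pentafluorophenyl member a carbon of the six-membered aryl ring does that job, and this ring carries five fluorines and no hydrogen. In both members the Si1-C6 bond forms and the Si1-C2 bond breaks, in the same step. C2 and C6 are neighbours in the ring and stay bonded to each other. In the drawn product, C6-C8 drops to a single bond and C5-C7 drops to a single bond, while C2-C7 rises to a double bond and C8-C5 rises to a double bond. The changed group stands directly on C6, the atom that gains the bond to silicon. In each product C6 is the saturated ring carbon, bearing the silyl group and the methoxy or pentafluorophenyl group, and C2 keeps its hydrogen as a member of the new diene.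

The two barriers have the same kind of zero: the reactant at its lowest located minimum; both levels use one set of geometries, optimised at B3LYP-D3(BJ)/def2-SVP; two barriers that lie 1.0 kcal/mol or less apart count as too close to call; the barriers are given in electronic energy, in the gas phase.

At B3LYP-D3(BJ)/def2-SVP the barrier is 20.9 kcal/mol for the methoxy member and 17.7 kcal/mol for the pentafluorophenyl member; the pentafluorophenyl member's is the lower by 3.2 kcal/mol.

The methoxy member's barrier stands at 19.3 kcal/mol and the pentafluorophenyl member's at 15.4 kcal/mol at ωB97M-V/def2-TZVP; the gap is 3.9 kcal/mol, and the lower barrier is the pentafluorophenyl member's.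

Between B3LYP-D3(BJ)/def2-SVP and ωB97M-V/def2-TZVP the two barriers move by -1.6 kcal/mol (the methoxy member) and -2.3 kcal/mol (the pentafluorophenyl member): the gap (the pentafluorophenyl member's barrier less the methoxy member's) goes from -3.2 kcal/mol to -3.9 kcal/mol and so moves by 0.7 kcal/mol.

With 132 pairs of 107 reactions of this class counted, the median size of a barrier's move is 1.8 kcal/mol, that of a gap's move 0.6 kcal/mol; 1.0 kcal/mol or less is the move of eight gaps in ten; the order that is called at B3LYP-D3(BJ)/def2-SVP, in 98 pairs, stands at ωB97M-V/def2-TZVP in 96, is turned round in none and is too close to call in 2; this pair is among those counted.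

Should a further pair of this class come up, carry the gap over from B3LYP-D3(BJ)/def2-SVP to ωB97M-V/def2-TZVP unchanged and allow 1.0 kcal/mol, which covers eight cases of ten; a barrier by itself moves by 1.8 kcal/mol in the median, at least twice as far as a gap (0.6 kcal/mol); what is counted is what the change of level does to a pair's gap, not the error of either level.

With 0.7 kcal/mol, the move of this pair's gap lies within the allowance of 1.0 kcal/mol; and the order stands: the lower barrier is the pentafluorophenyl member's at B3LYP-D3(BJ)/def2-SVP and at ωB97M-V/def2-TZVP.

How often such an estimate holds was counted on some computed cases of the class; for further cases it may hold less often.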